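`CO[C:4]1=[C:9](C)[CH2:7][S:2](=O)(=O)[CH2:8]1>>CO[C:4]([C:9](C)=[CH2:7])=[CH2:8].O=[S:2]=O`

`COC(=O)O[C:4]1=[C:9](C)[CH2:7][S:2](=O)(=O)[CH2:8]1>>COC(=O)O[C:4]([C:9](C)=[CH2:7])=[CH2:8].O=[S:2]=O`

Each of the two reactions drawn here, read from left to right, is a cheletropic loss of sulfur dioxide from a 3-sulfolene to a diene.

The methoxy member and the methoxycarbonyloxy member share one ring of five atoms, four of them carbon and one sulfur, with two oxygen atoms on the sulfur and a carbon-carbon double bond opposite it. By the labels of the drawing, S2 is bonded to the methylene carbons C7 and C8, C7 is bonded to C9, C8 to C4, and the double bond joins C9 and C4, with a methyl group on C9. In both reactions C7-S2 and C8-S2 break, and no bond forms between atoms that were apart. Within the carbon framework, C7-C9 rises to a double bond, C4-C8 rises to a double bond, and C9-C4 drops to a single bond. The products are sulfur dioxide, made up of S2 and its two oxygen atoms, and an open diene running C7, C9, C4, C8 that keeps every substituent of the ring. The one group that is changed stands on C4, the carbon next to C8, through an oxygen atom. In the methoxy member that oxygen carries a methyl group; in the methoxycarbonyloxy member it carries a carbonyl carbon bearing a methoxy group.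

For either member a barrier is the height above the reactant at its lowest located minimum; the energies in both media rest on the geometries optimised in the gas phase; gaps of 1.0 kcal/mol or less are left uncalled; every barrier below is an electronic energy at B3LYP-D3(BJ)/def2-SVP. In the gas phase one finds a barrier of 17.9 kcal/mol for the methoxy member and of 21.3 kcal/mol for the methoxycarbonyloxy member; between the two lies a gap of 3.4 kcal/mol, the methoxy member being the lower. In a conductor-like polarizable continuum model of acetonitrile the barrier is 18.1 kcal/mol for the methoxy member and 22.1 kcal/mol for the methoxycarbonyloxy member: the methoxy member has the lower one, by 4.0 kcal/mol. Set against the gas phase, the conductor-like model of acetonitrile moves the methoxy member's barrier by +0.2 kcal/mol and the methoxycarbonyloxy member's by +0.8 kcal/mol: the gap (the methoxycarbonyloxy member's barrier less the methoxy member's) goes from +3.4 kcal/mol to +4.0 kcal/mol and so moves by 0.6 kcal/mol. With 397 pairs of 293 reactions of this class counted, the median size of a barrier's move is 0.9 kcal/mol, that of a gap's move 0.7 kcal/mol; 1.5 kcal/mol or less holds for eight of ten gaps; counted over the 225 pairs whose gap is called in the gas phase: the same order in the conductor-like model of acetonitrile in 173, the other order in 1, too close to call in 51; the count holds this pair too. With a further pair of the class in view, the estimate of the gap in the conductor-like model of acetonitrile is the gap in the gas phase, to within 1.5 kcal/mol in eight cases of ten; the barriers themselves move somewhat further: 0.9 kcal/mol in the median against 0.7 kcal/mol, less than twice as far; these numbers leave aside how near the continuum model comes to the truth. With 0.6 kcal/mol, the move of this pair's gap lies within the 1.5 kcal/mol that eight of ten keep; and the order stands: the lower barrier is the methoxy member's in the gas phase and in the conductor-like model of acetonitrile.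

How often such an estimate holds was counted on some computed cases of the class; for further cases it may hold less often.

Outside that comparison, on the same geometries, the more reliable ωB97M-V/def2-TZVP gives gas-phase barriers of 31.4 kcal/mol for the methoxy member and 35.5 kcal/mol for the methoxycarbonyloxy member.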